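In the nitrile oxide `N#C[C:4]#[N+:6][O-:9]` the dipole runs over three atoms, C4, N6 and O9, and a cyano group sits on C4. In the alkene `[CH2:8]=[C:2](F)C(=O)OC` the carbon C2 carries a fluorine atom and a methyl ester group, while C8 is an unsubstituted methylene end. The product `COC(=O)[C@@:2]1(F)[CH2:8][C:4](C#N)=[N:6][O:9]1` is a five-membered ring. To reach it, C4-C8 forms and O9-C2 forms, so that C2 becomes a carbon bearing fluorine, oxygen and the ester group. The reacting atoms form a ring of five atoms at the saddle point, with the ester carbonyl group s-cis to the reacting double bond of the alkene.

The forecaster reasoned that the cyano group makes the dipole electron-poor and that ester and fluorine do the same for the alkene. Such a pair should be mismatched, so a very low barrier was not expected. The forecaster argued that nitrile oxides are very reactive dipoles that need little distortion, and it reasoned that C8 is open to attack. For the reaction energy, the forecaster reasoned that two pi bonds are traded for two sigma bonds and that the dipole gives up its charge separation. It thought that the loss of conjugation of the ester would take away some of the energy released, while fluorine and oxygen on one carbon should give some back.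

A convention comes before the numbers: unless something else is named, an energy here is an electronic energy at ωB97M-V/def2-TZVP on geometries from B3LYP-D3(BJ)/def2-SVP in the gas phase, and a barrier is counted from the separated molecules. The saddle point then stands at a barrier of 11.9 kcal/mol in electronic energy above the separated molecules at ωB97M-V/def2-TZVP//B3LYP-D3(BJ)/def2-SVP in the gas phase. On the height of this climb, the blind forecast of 12.0 kcal/mol for the barrier in electronic energy above the separated molecules at ωB97M-V/def2-TZVP//B3LYP-D3(BJ)/def2-SVP in the gas phase came out 0.1 kcal/mol too high, which counts as a hit. The ring closure itself comes with a reaction energy in electronic energy between the separate, relaxed molecules of the two sides at ωB97M-V/def2-TZVP//B3LYP-D3(BJ)/def2-SVP in the gas phase that comes to -55.6 kcal/mol. The blind forecast of -50.0 kcal/mol for the reaction energy in electronic energy between the separate, relaxed molecules of the two sides at ωB97M-V/def2-TZVP//B3LYP-D3(BJ)/def2-SVP in the gas phase came out 5.6 kcal/mol too high.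

The same saddle point can also be counted from another starting point. The two partners form a complex on their way, and from there the calculation finds a barrier of 16.8 kcal/mol in electronic energy above the complex of the two partners at ωB97M-V/def2-TZVP//B3LYP-D3(BJ)/def2-SVP in the gas phase.

The level of theory is the remaining choice. With the saddle point and the minima on both sides kept as optimised at B3LYP-D3(BJ)/def2-SVP, the barrier in electronic energy above the separated molecules in the gas phase comes to 8.2 kcal/mol at B3LYP-D3(BJ)/def2-SVP, 12.0 kcal/mol at B3LYP/6-31G(d), 13.1 kcal/mol at M06-2X/6-311+G(d,p), 14.8 kcal/mol at M06-2X/def2-TZVP and 11.9 kcal/mol at ωB97M-V/def2-TZVP. Each shift can be read against the level of the geometry: set against B3LYP-D3(BJ)/def2-SVP, B3LYP/6-31G(d)//B3LYP-D3(BJ)/def2-SVP raises the barrier, counted from the separated molecules, by 3.9 kcal/mol, both in electronic energy in the gas phase. With the first of the other two functionals' basis sets, set against B3LYP-D3(BJ)/def2-SVP, M06-2X/6-311+G(d,p)//B3LYP-D3(BJ)/def2-SVP raises the barrier, counted from the separated molecules, by 5.0 kcal/mol, both in electronic energy in the gas phase. Finally, set against B3LYP-D3(BJ)/def2-SVP, M06-2X/def2-TZVP//B3LYP-D3(BJ)/def2-SVP raises the barrier, counted from the separated molecules, by 6.7 kcal/mol, both in electronic energy in the gas phase.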